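In `Clc1cccc(-c2cccc[c:8]2[N+:2]#[C-:1])c1>>Clc1cccc(-c2cccc[c:8]2[C:1]#[N:2])c1`, C8-C1 forms and C8-N2 breaks. The step drawn here, read from left to right, is a rearrangement of an isocyanide to a nitrile. C8 is a ring carbon, and the ring carbon next to it carries the chlorine-bearing ring. In the reactant, N2 is bonded to C8 and has a positive formal charge, while C1 is the terminal atom and has a negative one. In the product, C1 is bonded to C8, N2 is the terminal atom, and neither has a formal charge. C1 and N2 stay bonded to each other on both sides of the drawn reaction, so the pair changes only its point of attachment at C8.

How high is the saddle point between these two structures? And how many different numbers can correctly be called its barrier? For what comes next, the level is ωB97M-V/def2-TZVP//B3LYP-D3(BJ)/def2-SVP in the gas phase and the energies are given in electronic energy, unless something else is named; a barrier is counted from the reactant at its lowest located minimum. Under that convention the calculation finds a barrier in electronic energy above the reactant at its lowest located minimum at ωB97M-V/def2-TZVP//B3LYP-D3(BJ)/def2-SVP in the gas phase that comes to 37.2 kcal/mol.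

Every further number belongs to the same saddle point. The next step adds the vibrations at absolute zero. This brings a barrier in electronic energy with zero-point energy above the reactant at its lowest located minimum at ωB97M-V/def2-TZVP//B3LYP-D3(BJ)/def2-SVP in the gas phase that comes to 35.5 kcal/mol.

The enthalpy of activation is the enthalpy difference between the transition state and the reactant, so it includes zero-point and thermal energy terms. The value here is a barrier in enthalpy above the reactant at its lowest located minimum at ωB97M-V/def2-TZVP//B3LYP-D3(BJ)/def2-SVP in the gas phase that comes to 35.4 kcal/mol.

Then comes the free energy, with every vibrational mode treated as harmonic. The calculation arrives at a barrier in free energy (harmonic, 1 atm) above the reactant at its lowest located minimum at ωB97M-V/def2-TZVP//B3LYP-D3(BJ)/def2-SVP in the gas phase that comes to 35.8 kcal/mol.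

The low modes also admit the treatment devised by Grimme. With that treatment there is a barrier in free energy (low modes after Grimme, 1 atm) above the reactant at its lowest located minimum at ωB97M-V/def2-TZVP//B3LYP-D3(BJ)/def2-SVP in the gas phase that comes to 35.7 kcal/mol.

The remaining choice is the standard state, which passes from a fixed pressure to a fixed concentration. Harmonic modes then give a barrier in free energy (harmonic, 1 M) above the reactant at its lowest located minimum at ωB97M-V/def2-TZVP//B3LYP-D3(BJ)/def2-SVP in the gas phase that comes to 35.8 kcal/mol. Low modes after Grimme then give a barrier in free energy (low modes after Grimme, 1 M) above the reactant at its lowest located minimum at ωB97M-V/def2-TZVP//B3LYP-D3(BJ)/def2-SVP in the gas phase that comes to 35.7 kcal/mol.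

Where does the step lead? The path ends with a -20.0 kcal/mol reaction energy in electronic energy between the minima at the two ends of the path at ωB97M-V/def2-TZVP//B3LYP-D3(BJ)/def2-SVP in the gas phase. The method used for the geometries gives a -19.4 kcal/mol reaction energy in electronic energy between the minima at the two ends of the path at B3LYP-D3(BJ)/def2-SVP in the gas phase.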